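`CC(=O)c1cccc[c:5]1[O:2]/[C:8](C)=[N:9]/C`

Notes on this rearrangement, for rereading later. Bonds to make and break: C5-N9 forms, C5-O2 breaks. O2-C8 rises to a double bond and C8-N9 drops to a single bond. The reactant is `CC(=O)c1cccc[c:5]1[O:2]/[C:8](C)=[N:9]/C` and the product is `CC(=O)c1cccc[c:5]1[N:9](C)[C:8](C)=[O:2]`.

Reading the reactant: ring carbon C5 carries O2, O2 is bonded to C8, C8 carries a methyl group and a double bond to N9, and N9 carries a methyl group of its own. An acetyl group stands on the ring carbon next to C5, and its bonds stay as drawn on both sides. In the product, N9 has three neighbours: C5, C8 and its methyl group. C8 still has its methyl group, and O2 is bonded to C8 alone. So the aromatic ring has moved from oxygen to nitrogen, and the chain O2, C8, N9 stays in one piece.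

The saddle point and the minima on both sides were optimised at B3LYP-D3(BJ)/def2-SVP, and every other level in these notes is a single point on those geometries. Open questions: how high is the barrier for this shift of the ring, how much energy does the step release, and by how much do those numbers differ from level to level?

For the energies, what follows is electronic energy at B3LYP-D3(BJ)/def2-SVP in the gas phase wherever nothing else is named, with each barrier counted from the reactant at its lowest located minimum. For the climb to the saddle point the calculation gives a barrier in electronic energy above the reactant at its lowest located minimum at B3LYP-D3(BJ)/def2-SVP in the gas phase that comes to 32.3 kcal/mol. The step as a whole carries a reaction energy of -19.8 kcal/mol in electronic energy between the separate, relaxed molecules of the two sides at B3LYP-D3(BJ)/def2-SVP in the gas phase. That is the reference.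

Next entry, again on those geometries. The saddle point now comes with a barrier in electronic energy above the reactant at its lowest located minimum at B3LYP/6-31G(d)//B3LYP-D3(BJ)/def2-SVP in the gas phase that comes to 33.8 kcal/mol. For the whole step there is a reaction energy of -15.5 kcal/mol in electronic energy between the separate, relaxed molecules of the two sides at B3LYP/6-31G(d)//B3LYP-D3(BJ)/def2-SVP in the gas phase. Going from B3LYP-D3(BJ)/def2-SVP to B3LYP/6-31G(d)//B3LYP-D3(BJ)/def2-SVP, in electronic energy in the gas phase, raises the barrier, counted from the reactant at its lowest located minimum, by 1.5 kcal/mol.

Same basis set next, with another functional. Here the climb comes out as a barrier in electronic energy above the reactant at its lowest located minimum at M06-2X/6-31G(d)//B3LYP-D3(BJ)/def2-SVP in the gas phase that comes to 35.2 kcal/mol. The whole step comes with a reaction energy of -17.8 kcal/mol in electronic energy between the separate, relaxed molecules of the two sides at M06-2X/6-31G(d)//B3LYP-D3(BJ)/def2-SVP in the gas phase. Going from B3LYP-D3(BJ)/def2-SVP to M06-2X/6-31G(d)//B3LYP-D3(BJ)/def2-SVP, in electronic energy in the gas phase, raises the barrier, counted from the reactant at its lowest located minimum, by 2.9 kcal/mol.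

Final entry: both the functional and the basis set are new to these notes. On the same geometries the climb comes to a barrier in electronic energy above the reactant at its lowest located minimum at ωB97M-V/def2-TZVP//B3LYP-D3(BJ)/def2-SVP in the gas phase that comes to 32.6 kcal/mol. For the whole step there is a reaction energy of -18.8 kcal/mol in electronic energy between the separate, relaxed molecules of the two sides at ωB97M-V/def2-TZVP//B3LYP-D3(BJ)/def2-SVP in the gas phase. Going from B3LYP-D3(BJ)/def2-SVP to ωB97M-V/def2-TZVP//B3LYP-D3(BJ)/def2-SVP, in electronic energy in the gas phase, moves the barrier, counted from the reactant at its lowest located minimum, by 0.3 kcal/mol, which counts as about the same.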